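Problem. Consider the step `N[O:5][C:2](=O)[O:3][C:1](N)=O>>O=[C:2]=[O:3].N[O:5][C:1](N)=O`, in which one molecule gives two. How high is the barrier above the reactant, and what is the reaction energy? The answer is wanted in the following convention. Bond orders (Wiberg, IAO basis) and IAO charges are ours, at B3LYP-D3(BJ)/def2-SVP on the geometries of the RGD1 data set. The saddle point and the energies are that set's own: electronic energies at B3LYP-D3/TZVP in the gas phase, each side as the set optimised it, each molecule on its own. The set assigned the saddle point to this reaction with a trained classifier, and it reports no path followed from it at a DFT level.

Which bonds change? In the reactant `N[O:5][C:2](=O)[O:3][C:1](N)=O`, O3 bridges the two carbonyl carbons C1 and C2, and O5 joins C2 to an amino group. In the products, O5 is bonded to C1 and the unit of C2 and O3 belongs to `O=[C:2]=[O:3]`. So C1-O5 forms, while C1-O3 breaks and C2-O5 breaks.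

What kind of transition state is this? The reacting atoms C1, O3, C2 and O5 form a ring of four atoms.

What would one expect for the barrier? The forecaster reasoned that a four-centre arrangement gives poor orbital overlap, and that O5 would have to attack C1 at an awkward angle. It reasoned that the pi system of C1 could accept O5, and that the amino group on C1 would stabilise positive charge there. The forecaster thought that the stable departing fragment should also help. Against this, the forecaster argued that the same amino group should make C1 a poorer target, and that O5 would be a weak donor.

What would one expect for the geometry? The forecaster pictured C1 between two oxygens of a carbonate-like fragment, with the small ring expected to constrain both distances. It reasoned that C1-O3 should be stretched beyond an ordinary single bond, and that C1-O5 should be as long or somewhat longer.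

How high is the climb? The calculation gives a barrier above the reactant that comes to 34.3 kcal/mol. On this height: the blind forecast of 40.0 kcal/mol for the barrier was 5.7 kcal/mol too high.

What does the step return? The two products stand at a -16.1 kcal/mol reaction energy. The way back faces a reverse barrier of 50.4 kcal/mol above the separate products.

How long are the bonds of the ring? The optimised saddle point has lengths of 1.91 Å for C1-O5 and 2.00 Å for C1-O3 and 1.53 Å for C2-O5 at the transition state. The forecast of 2.00 Å for C1-O5 was 0.09 Å too long, which counts as a hit. For the breaking bond at C1, the forecast of 1.90 Å for C1-O3 was 0.10 Å too short, which counts as a hit. Even so, the guess that C1-O5 would be at least as long as C1-O3 did not hold, as C1-O5 is the shorter of the two.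

How far has each bond at C1 come? C1-O3 has made 71% of its change in bond order, and C1-O5 has made 31% of its change in bond order.

Answer: a barrier of 34.3 kcal/mol above the reactant at B3LYP-D3/TZVP; a reaction energy of -16.1 kcal/mol at B3LYP-D3/TZVP.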